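Start with the groups on the reacting atoms, and keep the scheme in front of you: `C1COC([CH2:9][OH:4])O1.C[CH:8]=[O:6]>>C1COC([CH:9]=[O:4])O1.C[CH2:8][OH:6]`. On the left you have two molecules. In the alcohol, C9 carries the oxygen O4, which bears H4, and C9 also carries H9. C9 is joined as well to a ring carbon with two ring oxygens on it. That ring has five members, and you can count them off the drawing yourself. In the other molecule, C8 is double-bonded to O6, and a methyl group is attached to C8. What has become of these atoms on the right? C9 and O4 now make up an aldehyde group on the same ring, while C8 holds the former H9 and O6 holds the former H4 in `CCO`.

As drawn, from left to right, this step is an uncatalysed transfer of two hydrogens from an alcohol to a carbonyl group.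

Which bonds have to change? Read them off the two sides. H9-C8 forms and H4-O6 forms, while H9-C9 breaks and O4-H4 breaks. Two bonds form, then, and two break, and each hydrogen changes partners. C9-O4 rises to a double bond, and C8-O6 drops to a single bond. What stays open is the path itself: the place of the transition state, the height of the barrier, and the balance between the two ends.

You need the conventions now. What follows is electronic energy at B3LYP-D3(BJ)/def2-SVP in the gas phase, with each barrier counted from the complex of the two partners, wherever nothing else is named. By bond order is meant the Wiberg bond order in the IAO basis, by charge the IAO charge. The path has a single stage.

Keep your eye on H9 between C9 and C8, and on H4 between O4 and O6. 3% into the stretch of the path in which the bonds change, the electronic energy at B3LYP-D3(BJ)/def2-SVP in the gas phase stands at 15.4 kcal/mol above the complex of the two partners; H9-C8 is 1.82 Å long (bond order 0.07), H4-O6 is 1.60 Å long (0.12), H9-C9 is 1.10 Å long (0.87), O4-H4 is 0.98 Å long (0.75).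

Where does the transition state lie? The transition state is reached at 46% of the stretch of the path in which the bonds change. 46% into the stretch of the path in which the bonds change, the electronic energy at B3LYP-D3(BJ)/def2-SVP in the gas phase stands at 33.5 kcal/mol above the complex of the two partners; H9-C8 is 1.35 Å long (bond order 0.45), H4-O6 is 1.16 Å long (0.47), H9-C9 is 1.32 Å long (0.47), O4-H4 is 1.23 Å long (0.40).

How high is that barrier? The calculation gives a 33.5 kcal/mol barrier at B3LYP-D3(BJ)/def2-SVP in the gas phase, in electronic energy, above the complex of the two partners. Beside it stands a 37.8 kcal/mol barrier at ωB97M-V/def2-TZVP//B3LYP-D3(BJ)/def2-SVP in the gas phase, in electronic energy, above the complex of the two partners.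

And is this transition state early, central or late? Early or late is judged here by the bond orders: on average the four forming and breaking bonds have come 51% of their way at the transition state (early under 40%, late over 60%), which makes it central; the place on the way, in per cent of the stretch, is a second measure.

The path goes on beyond the point at 46% of the stretch of the path in which the bonds change: the energy there is still 28.0 kcal/mol above the minimum at the product end of the path. Next comes a reaction energy of 5.5 kcal/mol at B3LYP-D3(BJ)/def2-SVP in the gas phase, in electronic energy, between the minima at the two ends of the path.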